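`C[CH2:7][OH:5].FC(F)(F)[C:8](C1OCCO1)=[O:4]>>C[CH:7]=[O:5].FC(F)(F)[C@H:8](C1OCCO1)[OH:4]`

`C[CH2:7][OH:5].CC(C)(C)[C:8](C(F)(F)F)=[O:4]>>C[CH:7]=[O:5].CC(C)(C)[C@@H:8](C(F)(F)F)[OH:4]`

The two reactions shown share their class: either one, taken from left to right as drawn, is an uncatalysed transfer of two hydrogens from an alcohol to a carbonyl group.

Both reactions have ethanol on the left-hand side and acetaldehyde on the right-hand side, and in both C8 bears a trifluoromethyl group. The partner of ethanol on the left-hand side is a ketone with C8 as its carbonyl carbon; the partner of acetaldehyde on the right-hand side is a secondary alcohol. The right-hand side has two bonds that the left-hand side lacks, H7-C8 and H5-O4, and the bonds H7-C7 and O5-H5 are gone. C7-O5 rises to a double bond, and C8-O4 drops to a single bond. The one group that is changed stands on C8: a 1,3-dioxolan-2-yl group in the 1,3-dioxolan-2-yl member and a tert-butyl group in the tert-butyl member. The 1,3-dioxolan-2-yl group is a five-membered ring with two oxygen atoms, attached through the ring carbon between them. The tert-butyl group is attached through a central carbon bearing three methyl groups. On both sides of each reaction, the changed group sits directly on C8, an atom whose bonds change, and next to O4 and H7 on the right-hand side. C7 and O5 belong to the other molecule.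

The reaction energies compared come from the single level B3LYP-D3(BJ)/def2-SVP, for the gas phase; lower means more negative or less positive, and a lower member is named only where the two differ by more than 1.0 kcal/mol; reactants and products keep the structures optimised at B3LYP-D3(BJ)/def2-SVP, where their harmonic frequencies are computed as well; a reaction energy is, for both members, the difference between the separate, relaxed molecules of the two sides, left-hand side subtracted from right-hand side; each free energy is that of ideal gases at 1 atm and 298.15 K. The 1,3-dioxolan-2-yl member's reaction energy in electronic energy amounts to -12.5 kcal/mol, the tert-butyl member's to -5.5 kcal/mol; the two differ by 7.0 kcal/mol, with the 1,3-dioxolan-2-yl member the lower. The 1,3-dioxolan-2-yl member has a reaction energy of -11.8 kcal/mol in free energy, the tert-butyl member one of -5.6 kcal/mol; the difference comes to 6.2 kcal/mol, and the lower value belongs to the 1,3-dioxolan-2-yl member. Run the tert-butyl member's reaction forwards and the 1,3-dioxolan-2-yl member's backwards, on paper: the energy of that exchange is the tert-butyl member's reaction energy less the 1,3-dioxolan-2-yl member's. The shifts from electronic energy to free energy are +0.7 kcal/mol (the 1,3-dioxolan-2-yl member) and -0.1 kcal/mol (the tert-butyl member); the difference between the two changes by 0.8 kcal/mol, from +7.0 kcal/mol to +6.2 kcal/mol. For this class the count runs over 242 pairs, which draw on 215 reactions: by size, reaction energies shift by 0.9 kcal/mol in the median and differences change by 0.4 kcal/mol; eight in ten differences change by no more than 0.9 kcal/mol; 153 pairs can be ranked in electronic energy, and in free energy the ranking is unchanged in 142, reversed in none and lost, as too close, in 11; this pair was itself counted. If the pair is a new one of this class, the difference in electronic energy serves as the estimate in free energy, to within 0.9 kcal/mol eight times out of ten; in 142 of the 153 ranked pairs the lower member stays the same; single reaction energies are shifted at least twice as much, 0.9 kcal/mol against 0.4 kcal/mol in the median; the 0.9 kcal/mol reflects how the differences scatter, not how accurate the harmonic treatment is. Held against that rule, this pair's difference changes by 0.8 kcal/mol, within the rule's 0.9 kcal/mol; the ranking is the same both times: the 1,3-dioxolan-2-yl member lies lower in electronic energy and in free energy.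

How often such an estimate holds was counted on some computed cases of the class; for further cases it may hold less often.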